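Which bonds have to be made and broken in `COC(=O)C[N+:2](=[CH2:7])[O-:5].N#C[C:9](C#N)=[CH2:3]>>COC(=O)C[N:2]1[CH2:7][CH2:3][C:9](C#N)(C#N)[O:5]1`, and what barrier does this step have in each of two kinds of calculation?

As drawn, from left to right, this step is a 1,3-dipolar cycloaddition of a nitrone to an alkene.

C7-C3 and O5-C9 are the two bonds that form. No bond breaks outright as drawn. C7-N2 drops to a single bond, and C3-C9 drops to a single bond. N2-O5 is drawn as a single bond on both sides of the arrow, so the drawing shows no change of order there; what the drawing does show is a change of formal charges, from a positive nitrogen joined to a negative oxygen on the left to two neutral atoms on the right.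

In the nitrone, N2 bears three groups: the methylene carbon C7, the oxygen O5, and a further methylene carbon that leads to a methyl ester group. That side chain is attached in the same way on both sides of the arrow, and no bond within it changes. C7 bears two hydrogens. In the alkene, C3 is a methylene end with two hydrogens, and C9 bears two cyano groups, neither of which changes. The new carbon-carbon bond therefore joins two methylene carbons, and the new carbon-oxygen bond joins O5 to the carbon with the cyano groups.

The product holds a saturated ring of five atoms, with nitrogen and oxygen as neighbours. C9 is now a ring carbon that bears both cyano groups, and the ring nitrogen keeps the ester side chain.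

On geometries from B3LYP-D3(BJ)/def2-SVP throughout: electronic energies in the gas phase, with barriers from the complex of the two partners. Counted from the separated molecules this step's barrier at B3LYP-D3(BJ)/def2-SVP is negative, -6.7 kcal/mol: the two first bind to a complex 13.6 kcal/mol below them, and the saddle point still lies below where they started; so the barriers here count from that complex. The depth of the complex is no sharp number here: in a double-zeta basis close partners borrow each other's basis functions, and that lowers both the complex and the transition state by a few kcal/mol against the separated molecules.

This step's barrier is 6.9 kcal/mol at B3LYP-D3(BJ)/def2-SVP and 9.4 kcal/mol at B3LYP-D3(BJ)/def2-TZVP: it moves by +2.5 kcal/mol. Among the 386 steps of its class computed alike the median move is +2.5 kcal/mol; between +1.7 kcal/mol and +3.1 kcal/mol lie eight of ten: this step lies inside that span. For a next step of this class computed alike: add the class's median to the barrier at B3LYP-D3(BJ)/def2-SVP and allow for 0.8 kcal/mol: in eight of ten or more of these steps the sum lay that near the barrier at B3LYP-D3(BJ)/def2-TZVP. On this step itself 6.9 kcal/mol with the median added gives 9.4 kcal/mol, 0.0 kcal/mol from the 9.4 kcal/mol at B3LYP-D3(BJ)/def2-TZVP: within that allowance; without the median added the miss is 2.5 kcal/mol; this step is itself among the 386 steps counted.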